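`N[O:6][C@H:9](N)[CH2:5][OH:7]`

The ring of atoms in which the bonds change has four members at the saddle point, C9, O6, C5 and O7, all of them labelled in `N[O:6][C@H:9](N)[CH2:5][OH:7]>>N[O:6][CH2:5][C@H:9](N)[OH:7]`. Two carbon-oxygen bonds form and two carbon-oxygen bonds break: this step and the other members of its class, steps that start from one molecule, taken from two public data sets and computed anew, share this pattern of bonds. The class takes in which changing bonds share an atom and leaves out all else in a structure; in size the members go up to 9 non-hydrogen atoms. The reactant is one open chain of two carbons, C9 and C5, joined by a single bond. It is neutral as drawn and holds no ring. C9 is a drawn stereocentre: it bears one hydrogen, an amino group, the oxygen O6 and C5. O6 links C9 to a nitrogen, the end of an aminooxy group whose nitrogen carries two hydrogens. C5 is a methylene carbon, and it bears O7, the oxygen of a hydroxyl group. In the reactant C9 carries two atoms other than carbon and hydrogen, a nitrogen and O6, and C5 carries one, O7. The step swaps the two oxygens between the two carbons. C9-O6 breaks and C5-O7 breaks. C9-O7 forms and C5-O6 forms. In the product, C9 bears the hydroxyl oxygen O7 and C5 bears the aminooxy oxygen O6. Both barriers count from the minimum at the reactant end of the path, at B3LYP-D3(BJ)/def2-SVP in the gas phase, with geometries and harmonic frequencies of that level; in this class one molecule passes through the saddle point. The zero-point energy is the vibrational energy left at absolute zero; the saddle point's share less the starting point's is added to the electronic barrier. -3.7 kcal/mol: that is the correction of this step, whose barrier is 73.0 kcal/mol in electronic energy and 69.3 kcal/mol with zero-point energy. 127 of this class's steps give a median correction of -3.4 kcal/mol; their middle four fifths span -4.2 kcal/mol to -2.8 kcal/mol; the step told here lies inside that range. With 3.4 kcal/mol taken off, the electronic barrier met the barrier with zero-point energy within 0.8 kcal/mol in at least four of five counted steps; the same serves for a further step of the class. What the median correction gives here, 69.6 kcal/mol, misses the computed 69.3 kcal/mol by 0.3 kcal/mol: inside the margin.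

How often such an estimate holds was counted on some computed cases of the class; for further cases it may hold less often.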